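What happens when this boron compound meets this aldehyde, and how high is the barrier?

Start with the ring of six reacting atoms at the transition state, a chair, in this reaction: `CO[B:7](OC)[CH2:6]/[CH:1]=[CH:8]/C.FC(F)[CH:4]=[O:2]>>CO[B:7](OC)[O:2][C@@H:4](C(F)F)[C@@H:8](C)[CH:1]=[CH2:6]`. Its atoms are B7, C6, C1, C8, C4 and O2.

Take the two reactants in turn. In the boron compound, B7 carries two methoxy groups and is joined to the methylene carbon C6. C6 is joined to C1, and C1 is double-bonded to C8, which bears a methyl group. In the aldehyde, C4 is double-bonded to O2 and bears a difluoromethyl group and a hydrogen.

Now go round the ring and compare the links with the product as drawn. Four of the six links exist in the reactants: C6-B7, C1-C6, C8-C1 and O2-C4. The two missing links are the ones that close the ring. C8-C4 forms and joins the two carbon skeletons. B7-O2 forms and puts the boron on the aldehyde oxygen. C6-B7 breaks, so the boron leaves the carbon chain altogether.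

The three remaining links change their order in the same step. C1-C6 rises to a double bond, while C8-C1 drops to a single bond and O2-C4 drops to a single bond. Read the product with that in mind. C6 has become a methylene end of a vinyl group, and that vinyl group hangs on C8, next to its methyl group. C4 carries O2, the difluoromethyl group and a hydrogen. B7 is bound to three oxygens: its two methoxy oxygens and O2. Both C4 and C8 are stereocentres as drawn.

That leaves the height of the barrier. No structure was relaxed in a solvent: each number there rests on single points at the gas-phase geometries and is set against the gas phase; energies are electronic, at B3LYP-D3(BJ)/def2-SVP, the barrier counted from the complex of the two partners; 0.5 kcal/mol or less counts as about the same. For the chair transition state the calculation finds a barrier of 8.9 kcal/mol in the gas phase. In acetonitrile the conductor-like model lowers the barrier by 1.2 kcal/mol and SMD lowers it by 1.2 kcal/mol. In toluene the conductor-like model lowers the barrier by 0.6 kcal/mol and SMD lowers it by 0.5 kcal/mol: the second counts as about the same as in the gas phase. Acetonitrile leaves the barrier 0.6 kcal/mol below where toluene leaves it, both in the conductor-like model. Charges are IAO charges. The labelled atoms as drawn are C1, O2, C4, C6, B7 and C8, and at them C8-C4 and B7-O2 form, C6-B7 breaks, and C1-C6, C8-C1 and O2-C4 change their order. Signs aside, the labelled atoms bear 0.20 e less charge at the transition state than at the reactant end of the path. In every 100 steps computed alike whose labelled atoms bear over 0.10 e less charge, signs aside, at the transition state, acetonitrile in the conductor-like model lowers the barrier in 31, raises it in 34 and leaves it about the same in 35: this step belongs to the 31 with the lower barrier; in SMD acetonitrile lowers this step's barrier.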